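I start with the ring. `C[C@H:3]1[C:1](=O)[CH:6]=[C:8]1c1ccccc1Cl` has four ring atoms: C1, C3, C8 and C6. C1 carries the carbonyl oxygen. C3 carries a methyl group and a hydrogen. C6 carries one hydrogen. C8 carries the group that varies. C8 is doubly bonded to C6 and singly bonded to C3, one end of the bond that breaks.

Now the change itself. The step for this member is `C[C@H:3]1[C:1](=O)[CH:6]=[C:8]1c1ccccc1Cl>>C/[CH:3]=[C:8](/c1ccccc1Cl)[CH:6]=[C:1]=O`. C1-C3 breaks. C1-C6 rises to a double bond. C8-C3 rises to a double bond. C6-C8 drops to a single bond. The ring opens to a chain that ends in a ketene. The other four members do the same, and I see the same methyl group on C3 in each.

So only the atom on C8 and what lies behind it differ. I sort the members by that atom. In `C[C@@H:3]1[C:1](=O)[CH:6]=[C:8]1Cl` and `CO[C:8]1=[CH:6][C:1](=O)[C@@H:3]1C`, the chloro and methoxy members, a heteroatom sits directly on C8. In `CC(C)[C:8]1=[CH:6][C:1](=O)[C@H:3]1C` and `CC(=O)OC[C:8]1=[CH:6][C:1](=O)[C@@H:3]1C`, the isopropyl and acetoxymethyl members, a saturated carbon sits there. The 2-chlorophenyl member stands alone, with a ring carbon on C8 and a chlorine on the neighbouring ring position. I commit to those three groups.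

What should the group on C8 do to the barrier? The forecaster reasoned that the order would come from how each group stabilises the closed enone relative to the opening transition state. It reasoned that the methoxy oxygen would feed its lone pair into the enone. It expected that stabilisation to be lost on opening and methoxy to give the highest barrier. The forecaster judged that chlorine would stabilise the reactant least and give the lowest barrier. It expected acetoxymethyl to sit low, a little above chloro. The forecaster thought that the 2-chlorophenyl group would conjugate with the enone and also help the developing diene. It expected those two effects to cancel and that member to fall in the middle. The forecaster expected isopropyl to come above the aryl case and below methoxy.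

I need numbers now. What follows is electronic energy at ωB97M-V/def2-TZVP on geometries from B3LYP-D3(BJ)/def2-SVP in the gas phase wherever nothing else is named, with each barrier counted from the reactant at its lowest located minimum.

The barriers next: the blind forecast that the barriers would rise in the order the chloro member, the acetoxymethyl member, the 2-chlorophenyl member, the isopropyl member and the methoxy member does not hold: in rising order of the barrier in electronic energy above the reactant at its lowest located minimum at ωB97M-V/def2-TZVP//B3LYP-D3(BJ)/def2-SVP in the gas phase: the chloro member, 30.1 kcal/mol, and the acetoxymethyl member, 30.6 kcal/mol, and the methoxy member, 30.6 kcal/mol, about the same; the 2-chlorophenyl member, 32.4 kcal/mol, and the isopropyl member, 33.0 kcal/mol, about the same. Across the five I read a range of 2.9 kcal/mol between the lowest and the highest value of the barrier in electronic energy above the reactant at its lowest located minimum at ωB97M-V/def2-TZVP//B3LYP-D3(BJ)/def2-SVP in the gas phase in the series. Beside it stands a range of 3.2 kcal/mol between the lowest and the highest value of the barrier in electronic energy above the reactant at its lowest located minimum at B3LYP-D3(BJ)/def2-SVP in the gas phase in the series.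

Now the reaction energies. In rising order of the reaction energy in electronic energy between the separate, relaxed molecules of the two sides at ωB97M-V/def2-TZVP//B3LYP-D3(BJ)/def2-SVP in the gas phase: the acetoxymethyl member, -2.3 kcal/mol; the chloro member, -0.8 kcal/mol; the 2-chlorophenyl member, 1.1 kcal/mol, and the isopropyl member, 1.9 kcal/mol, about the same; the methoxy member, 4.8 kcal/mol.

Does the reaction energy go along with the barrier here?

Among the five members, in four of the six pairs that differ in both, the lower barrier in electronic energy above the reactant at its lowest located minimum at ωB97M-V/def2-TZVP//B3LYP-D3(BJ)/def2-SVP in the gas phase goes with the lower reaction energy between the separate, relaxed molecules of the two sides, in the other two with the higher: the two do not go one way together.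

Next I turn to the saddle points themselves. Charges are IAO charges and bond orders are Wiberg bond orders in the IAO basis, at B3LYP-D3(BJ)/def2-SVP.

How stretched is C1-C3 at the saddle point? In rising order of the length of C1-C3 at the transition state: the acetoxymethyl member, 2.10 Å, and the isopropyl member, 2.11 Å, and the 2-chlorophenyl member, 2.12 Å, and the chloro member, 2.12 Å, about the same; the methoxy member, 2.16 Å.

Where does each saddle point stand on its path? The transition state of the methoxy member is late. The transition state of the chloro member is central, and the transition state of the acetoxymethyl member is central. The transition state of the isopropyl member is central, and the transition state of the 2-chlorophenyl member is central.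

Then the two carbons of the breaking bond, one member at a time. I start with C1 with a charge of 0.39 e at the transition state of the 2-chlorophenyl member and C3 with a charge of -0.19 e. Then I meet C1 with a charge of 0.41 e at the transition state of the chloro member and C3 with a charge of -0.21 e. I end with C1 with a charge of 0.40 e at the transition state of the methoxy member and C3 with a charge of -0.24 e.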